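`CCc1ccc(/[N:5]=[CH:8]/[C:1](C)=[N+:6]=[N-:3])cc1`

A para-ethylphenyl ring on N5, one hydrogen on C8 and a methyl group on C1 are the groups at the reacting atoms in `CCc1ccc(/[N:5]=[CH:8]/[C:1](C)=[N+:6]=[N-:3])cc1>>CCc1ccc(-[n:5]2[cH:8][c:1](C)[n:6][n:3]2)cc1`.

As drawn, from left to right, this step is a ring closure of an alpha-diazoimine to a 1,2,3-triazole.

The reactant `CCc1ccc(/[N:5]=[CH:8]/[C:1](C)=[N+:6]=[N-:3])cc1` is an open chain: N5 is the imine nitrogen, double-bonded to C8, and C8 is joined by a single bond to C1, the carbon of the diazo group. In that diazo group, C1 is double-bonded to N6 and N6 is double-bonded to N3, with a formal plus charge on N6 and a formal minus charge on N3. N3 is the end nitrogen, with N6 as its one partner, and N5 has just the aryl ring and C8 as its partners. The product `CCc1ccc(-[n:5]2[cH:8][c:1](C)[n:6][n:3]2)cc1` is a neutral molecule built on a ring of five atoms, three nitrogens and two carbons, with the aryl group on a ring nitrogen. The new bond is N5-N3, and it closes that ring. No bond breaks as drawn, and the formal charges are gone on the product side. In one way of writing the ring, N5-C8 and C1-N6 drop to single bonds and C8-C1 rises to a double bond. N5 then has three partners: the aryl ring, C8 and N3.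

A reaction energy is the difference between the minima at the two ends of the path; all energies are electronic energies in the gas phase; one set of geometries, optimised at B3LYP-D3(BJ)/def2-SVP, serves both levels. The reaction energy of this step is -20.5 kcal/mol at B3LYP/def2-SVP, -21.5 kcal/mol at B3LYP-D3(BJ)/def2-SVP, a shift of -1.0 kcal/mol. Over 38 counted steps of this class, the shift has its median at -0.9 kcal/mol; -1.2 kcal/mol to -0.9 kcal/mol holds eight of ten; this step, one of those counted, lies inside that span. With a further step of this class in hand, take 0.9 kcal/mol off the value at B3LYP/def2-SVP, and the result estimates that step's reaction energy at B3LYP-D3(BJ)/def2-SVP, usually to within 0.3 kcal/mol, that span's farthest reach from its median; the margin is on the shift between the two levels alone, not on how accurate either level is. On this step: -20.5 kcal/mol less 0.9 kcal/mol gives -21.4 kcal/mol; at B3LYP-D3(BJ)/def2-SVP the calculation gives -21.5 kcal/mol, a gap of 0.1 kcal/mol, inside the margin.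

How often such an estimate holds was counted on some computed cases of the class; for further cases it may hold less often.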